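The forecaster could see two drawn reactants, one drawn product, the list of bonds that change and the method to be used. It could see no geometry, no energy and no bond order. The reactants are `C/[C:1](O)=[C:3](/C)[CH2:9]N` and `[O:6]=[CH2:8]`, and the single product is `C[C:1](O)([CH2:8][OH:6])/[C:3](C)=[CH:9]/N`.

The drawings say this much. C1 carries a methyl group and a hydroxyl group and is doubly bonded to C3. C3 carries a methyl group and is singly bonded to C9. C9 carries the amino group and the hydrogen H9. In the product, C1-C8 forms and O6-H9 forms, while C9-H9 breaks. C1-C3 drops to a single bond, C3-C9 rises to a double bond, and C8-O6 drops to a single bond. The reacting atoms C1, C3, C9, H9, O6 and C8 make a ring of six at the saddle point.

From there the forecaster reasoned toward a barrier. It reasoned, mistakenly, that the hydroxyl group on C1 should push electron density toward the carbon that must bond to C8; in an enol that density goes to the far carbon, here C3. The amino group was thought to weaken the bond from C9 to H9, and the new double bond next to nitrogen was expected to make the product better off. The forecaster judged the small aldehyde to be an eager partner. Against this it reasoned that turning C1 into a carbon with four heavy neighbours should cost something, and that assembling the ring should cost something as well. On balance the forecaster expected a barrier clearly below that of a plain reaction of this type.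

On the look of the transition state, the forecaster argued that the step should release energy, since two strong bonds were expected in exchange for one weakened bond. It concluded that the transition state should be central. The hydrogen was expected to sit roughly between C9 and O6, with the guessed gap to oxygen somewhat smaller than the guessed gap to carbon.

Now the calculation, geometry before energy. The saddle point shows C1-C8 at 1.94 Å and O6-H9 at 1.37 Å and C9-H9 at 1.27 Å at the transition state. The guess that the hydrogen would sit closer to oxygen than to carbon did not hold. For what follows, the bond orders are of Wiberg's kind, in the IAO basis and the charges are IAO charges, at B3LYP-D3(BJ)/def2-SVP on the data set's geometries. Around the ring the calculation gives a C1-C8 bond order of 0.51 at the transition state, an O6-H9 bond order of 0.33 and a C9-H9 bond order of 0.55. The three bonds that only change in order appear with a C1-C3 bond order of 1.29, a C3-C9 bond order of 1.24 and a C8-O6 bond order of 1.37. On how far each has come: C1-C8 has made 54% of its change in bond order, and O6-H9 has made 39% of its change in bond order. For the bond that breaks, C9-H9 has made 43% of its change in bond order. Over the set, the three forming and breaking bonds have made 45% of their change in bond order on average, and the calculation gives a synchronicity of 0.90 at the transition state. The charges put O6 with a charge of -0.50 e at the transition state and H9 with a charge of 0.22 e.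

The energies need a convention: barriers are counted from the separate reactants, each as the data set optimised it on its own; unless something else is named they are given in electronic energy, in the gas phase, at B3LYP-D3/TZVP. The energies are the RGD1 data set's own, at B3LYP-D3/TZVP; the set assigned the saddle point to this reaction with a trained classifier and reports no path followed from it at a DFT level; bond orders and charges are ours, at B3LYP-D3(BJ)/def2-SVP on the data set's geometries. For the forward step the calculation gives a barrier in electronic energy at B3LYP-D3/TZVP in the gas phase (above the separate reactants, each as the data set optimised it on its own) that comes to 22.5 kcal/mol. Between the two sides it gives a reaction energy of -20.3 kcal/mol in electronic energy at B3LYP-D3/TZVP in the gas phase (between the molecules of the two sides, each as the data set optimised it on its own). For the way back it gives a reverse barrier of 42.8 kcal/mol in electronic energy at B3LYP-D3/TZVP in the gas phase (above the product as the data set optimised it on its own).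

Then the verdicts, item by item. On the barrier: the blind forecast of 20.0 kcal/mol for the barrier in electronic energy at B3LYP-D3/TZVP in the gas phase (above the separate reactants, each as the data set optimised it on its own) came out 2.5 kcal/mol too low. On the hydrogen and the oxygen: the blind forecast of 1.25 Å for O6-H9 at the transition state came out 0.12 Å too short, which counts as a hit. On the hydrogen and the carbon: the forecast of 1.35 Å for C9-H9 came out 0.08 Å too long, which counts as a hit. On the look of the saddle point: the blind forecast that the transition state would be central holds: the transition state is central.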